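`[CH:9]#[N+:4][O-:7].CC(=O)OC[CH:5]=[C:6](C)C`

Let us start with the bonds. Two new bonds have to be made: C9-C6 forms and O7-C5 forms. You can read the partners off the drawing. One is `[CH:9]#[N+:4][O-:7]`, a chain of three atoms in which C9 is triply bonded to N4, N4 carries a formal positive charge and O7 a formal negative one. The other is `CC(=O)OC[CH:5]=[C:6](C)C`, an alkene whose C6 bears two methyl groups and whose C5 bears one hydrogen and the methylene group that leads to the acetate. The product is `CC(=O)OC[C@H:5]1[O:7][N:4]=[CH:9][C:6]1(C)C`.

What else has to give way? C9-N4 drops to a double bond. C6-C5 drops to a single bond. N4-O7 is drawn single on both sides, and you can leave it at that. The carbon end of the three-atom chain goes to the dimethyl carbon, the oxygen end goes to C5, so a ring closes. At the transition state the reacting atoms form a ring of five atoms, namely C9, N4, O7, C5 and C6.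

Now the open questions. Where on the path does the transition state lie? How high is it? Do the bond changes come in one stage or in several? And how do the two new bonds stand at each place where you stop to look?

Two conventions before any number. On the energies: what follows is electronic energy at B3LYP-D3(BJ)/def2-SVP in the gas phase wherever nothing else is named, with each barrier counted from the complex of the two partners. On the bonds: bond orders are Wiberg bond orders in the IAO basis and charges are IAO charges.

Walk in from the reactant end and stop close to the top. Look at the two gaps that have to close, carbon to carbon and oxygen to carbon. 26% into the stretch of the path in which the bonds change, the electronic energy at B3LYP-D3(BJ)/def2-SVP in the gas phase stands at 19.1 kcal/mol above the complex of the two partners; C9-C6 is 2.17 Å long (bond order 0.28), O7-C5 is 2.46 Å long (0.19).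

Where is the top itself? In the calculation, the transition state lies at 30% of the stretch of the path in which the bonds change. And what does that say about its character? Judged by how far the bond changes have come, the transition state is early.

How high is it, then? The path's own summit is a 19.4 kcal/mol barrier in electronic energy above the complex of the two partners at B3LYP-D3(BJ)/def2-SVP in the gas phase. On the same geometry, the second method yields a 22.7 kcal/mol barrier in electronic energy above the complex of the two partners at ωB97M-V/def2-TZVP//B3LYP-D3(BJ)/def2-SVP in the gas phase.

You asked about stages. Along the path the bonds change in one stage. You can also mark each new bond by its own midpoint: C9-C6 is half changed at 39% of the stretch of the path in which the bonds change, and O7-C5 is half changed at 53% of that stretch.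

Now go over the top and on toward the product end. Keep your eye on the same two distances and their bond orders, and on where the energy stands relative to the complex. 96% into the stretch of the path in which the bonds change, the electronic energy at B3LYP-D3(BJ)/def2-SVP in the gas phase stands at 21.0 kcal/mol below the complex of the two partners; C9-C6 is 1.53 Å long (bond order 0.95), O7-C5 is 1.67 Å long (0.83).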